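The groups next to the nickel are the place to begin with this step: `[Ni:1](<-[C:6]1N(C(=C(N1C)C)C)C)([Br:5])[CH2:4][CH2:3]c1c(Br)n(C)c(c1)-c1nnc(-c2ccc(cc2)N)o1>>[NiH:1]<-1(<-[C:6]2N(C(C)=C(N2C)C)C)([Br:5])<-[CH2:4]=[CH:3]1c1cc(n(C)c1Br)-c1oc(nn1)-c1ccc(N)cc1`

In the starting complex Ni1 holds a tetramethyl imidazolylidene carbene and bromide. The remaining group is an alkyl chain bonded through C4, and its neighbour C3 bears a pyrrole ring with a bromine, a methyl group on its nitrogen and an oxadiazole ring that leads on to an aminophenyl group. In kind, the step is a beta-hydride elimination at nickel. An arrow shows a ligand atom that lends electrons to the metal, and neighbouring carbons with arrows are held side-on as one unit. At the start H3 and C3 are held by Ni1 in an agostic contact, which the drawing omits. As the drawing has it, Ni1-H3 forms, and C3-H3 breaks; C3 joins Ni1 as part of the bound alkene. The source of both energies and geometries is the neural network potential OrbMol v2. All three points were computed with paired spins, as a singlet. This is a single step of the cycle, from a complex treated as already formed. On Ni1, C4 lies opposite C6 at the start and the former H3 opposite Br5 at the end; forms with the ligands rearranged were not computed.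

The forecaster had the structures, the type of step, the method and a remark on the start, but no number. The forecaster took the reactant form for a nickel alkyl whose open site was already filled by the C3-H3 bond, and reasoned that this bond was stretched and pre-organised, leaving only a short shift of H3 onto Ni1 while C3 slid toward a side-on alkene, and it looked for a small barrier. It judged C4 uncomfortable opposite the strongly donating carbene C6, an arrangement that eased a little as C4 became part of a weaker alkene donor, and it saw H3 arriving opposite the bromide, the favourable place for a strong hydride donor. The compact carbene, with its methyl groups, seemed neither to help nor to hinder much. It credited the electron-rich pyrrole ring on C3 with stabilising developing positive character at C3 in the saddle region and with conjugating with the new alkene, which lowered both the saddle and the product form, while the ring's bromine and the distant oxadiazole and aniline groups were thought to matter little. It reasoned that weak nickel-hydrogen bonds and the lost carbon-hydrogen bond made the step mildly uphill from the agostic minimum, with the conjugation limiting the cost. It pictured the surface near the product form as flat, leaving a small reverse barrier, and it placed the saddle Ni1-H3 distance near that of a formed hydride bond.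

The calculation begins with the distances around Ni1. In the reactant form C3-H3 comes to 1.22 Å, and Ni1-C3 is 2.12 Å in the reactant form. Ni1-H3 stands at 1.45 Å at the saddle, against 1.63 Å in the reactant form and 1.44 Å in the product form. The guess for Ni1-H3 at the saddle point, 1.47 Å, proved 0.02 Å too long. No length is given for C3-H3 in the transition state, where the method is less sure. The chain and the other ligands change along the path as well. In the reactant form Ni1-C4 is 1.88 Å, at the saddle point 1.99 Å, and C4-C3 is 1.48 Å in the reactant form, 1.40 Å at the transition state and 1.36 Å in the product form. Ni1-C6 goes from 1.95 Å in the reactant form to 1.91 Å in the transition structure and to 1.86 Å in the product form, and Ni1-Br5 runs from 2.31 Å through 2.37 Å at the saddle to 2.41 Å.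

The energy profile comes next. OrbMol v2 aims to copy ωB97M-V/def2-TZVPD, and a small network taught at this level on like steps corrected the electronic energies. The electronic energies hold no zero-point energy, and a hydrogen moves in this step. The measure is gas-phase electronic energy, from the first minimum. The path passes through a saddle point 1.7 kcal/mol above the start. The path started from one initial conformer. The guess for the barrier, 6.0 kcal/mol, ended up 4.3 kcal/mol too high. The step ends 1.5 kcal/mol below its start. The guess for end minus start, 3.0 kcal/mol, was 4.5 kcal/mol too high. One barrier of the step, forward or back, is near the error of the method.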